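`CCC[c:11]1[n:2][n:7][cH:5][n:8][n:4]1.[CH:1]#[CH:6]>>CCC[C@:11]12[N:2]=[N:7][C@H:5]([N:8]=[N:4]1)[CH:6]=[CH:1]2`

`CCC[c:11]1[n:2][n:7][cH:5][n:8][n:4]1.C[C:1]#[CH:6]>>CCC[C@:11]12[N:2]=[N:7][C@H:5]([N:8]=[N:4]1)[CH:6]=[C:1]2C`

One class holds both reactions shown: taken from left to right as drawn, either one is a Diels-Alder reaction of an azine with an alkyne.

What stays the same in both reactions is the six-membered ring on the left-hand side, with C11, N2, N7, C5, N8 and N4 in ring order, a propyl group on C11 and a hydrogen on C5. Its partner on that side is an alkyne with a triple bond C1-C6 and a hydrogen on C6. In the hydrogen member, C1 also bears a hydrogen; in the methyl member, C1 bears a methyl group. The right-hand side of each reaction is one molecule, a bicycle with C11 and C5 as bridgeheads, joined by three two-atom bridges: N2-N7, N4-N8 and C1-C6. Two new bonds stand there, C11-C1 and C5-C6, and no bond between two atoms of the left-hand side is lost. Within the ring, N2-N7 and N4-N8 rise to double bonds, while C11-N2, C11-N4, N7-C5 and N8-C5 drop to single bonds. C1-C6 is a double bond on the right-hand side. The changed group is the methyl group of the methyl member, where the hydrogen member has a hydrogen. On each side it sits directly on C1, an atom whose bonds change; on the right-hand side C1 is bonded to C11, which carries the propyl group.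

Only the medium changes; the reaction energies stay electronic and at B3LYP-D3(BJ)/def2-SVP; two reaction energies within 1.0 kcal/mol of each other are too close to call; otherwise the more negative one is named as the lower; for both members the reaction energy is taken between the separate, relaxed molecules of the two sides, right-hand side less left-hand side; the structures of reactants and products were optimised once, in the gas phase, and both media use them.

In the gas phase, -41.7 kcal/mol is computed as the reaction energy of the hydrogen member, -39.0 kcal/mol as that of the methyl member, so that the hydrogen member lies 2.7 kcal/mol lower.

For the reaction energy in a conductor-like polarizable continuum model of toluene the calculation returns -39.3 kcal/mol for the hydrogen member and -36.9 kcal/mol for the methyl member, so that the hydrogen member lies 2.4 kcal/mol lower.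

The difference, the methyl member's reaction energy less the hydrogen member's, is itself a reaction energy: that of a formal exchange, the methyl member's reaction run forwards and the hydrogen member's run backwards.

On going from the gas phase to the conductor-like model of toluene the reaction energy of the hydrogen member shifts by +2.4 kcal/mol, the one of the methyl member by +2.1 kcal/mol: the difference goes from +2.7 kcal/mol to +2.4 kcal/mol, a change of 0.3 kcal/mol.

For 100 counted pairs from 84 reactions of the class, a reaction energy shifts by 1.9 kcal/mol in the median, a difference by 0.2 kcal/mol (sizes only); eight in ten differences change by 0.4 kcal/mol at most; of 82 pairs with a lower member in the gas phase, that member is still the lower in the conductor-like model of toluene in 78, the other one in none, and the call is too close in 4; this pair is one of the pairs counted for the class.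

For one more pair from the class, the difference in the gas phase serves as the estimate in the conductor-like model of toluene, to within 0.4 kcal/mol eight times out of ten; in 78 of the 82 ranked pairs the lower member stays the same; a difference changes by 0.2 kcal/mol in the median, a reaction energy on its own shifts by 1.9 kcal/mol: at least twice as much; agreement between the two settings is counted; the accuracy of the continuum model is a separate matter.

This pair: a change of 0.3 kcal/mol in the difference, within the 0.4 kcal/mol that covers eight pairs in ten; and the hydrogen member keeps the lower reaction energy from the gas phase to the conductor-like model of toluene.

How often such an estimate holds was counted on some computed cases of the class; for further cases it may hold less often.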